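In `[H]/[N:8]=[CH:2]\CN.C[CH:6](N)[NH2:9]>>[H]/[N:9]=[C:6](\C)N.NC[CH2:2][NH2:8]`, the reacting carbon C2 carries one hydrogen and an aminomethyl group, while the reacting carbon C6 carries a methyl group, an amino group, the reacting nitrogen N9 and H6. A carbon-hydrogen bond forms, a hydrogen-nitrogen bond forms, a carbon-hydrogen bond breaks, a hydrogen-nitrogen bond breaks, a carbon-nitrogen single bond becomes a double bond and a carbon-nitrogen double bond becomes a single bond: this step and the other members of its class, steps that start from two molecules, taken from a public data set and computed anew, share this pattern of bonds. Membership goes by the changing bonds and by which of them share an atom, not by what else the molecules bear; the largest member has 9 non-hydrogen atoms. One partner is an imine, with a double bond from C2 to N8 and one hydrogen on N8. The other partner is an ethane with two amino groups on the same carbon, C6; N9 belongs to one of these amino groups and bears H9 and a further hydrogen. Two hydrogens pass from this diamine to the imine. The C6-H6 bond breaks and the H6-C2 bond forms, so H6 passes from carbon to carbon. The N9-H9 bond breaks and the H9-N8 bond forms, so H9 passes from nitrogen to nitrogen. The C2-N8 bond drops to a single bond and the C6-N9 bond rises to a double bond. At the saddle point the reacting atoms form a ring of six atoms: C6, H6, C2, N8, H9 and N9. The products are an amidine, whose C6 now bears a double bond to N9 and whose N9 bears one hydrogen, and ethylenediamine, whose C2 and N8 now bear two hydrogens each. Gas phase, electronic energies, barriers from the separated molecules; the geometries come from B3LYP-D3(BJ)/def2-SVP. This step's barrier is 34.8 kcal/mol at M06-2X/def2-TZVP and 35.7 kcal/mol at ωB97M-V/def2-TZVP: it moves by +0.9 kcal/mol. The class's own record, 33 steps computed alike: a median move of +0.9 kcal/mol, eight of ten from -0.1 kcal/mol to +1.4 kcal/mol: this step lies inside that span. A median move of +0.9 kcal/mol is less than the scatter around it: the allowance counts for more than the median; the barrier at ωB97M-V/def2-TZVP of a next step computed alike is estimated by its barrier at M06-2X/def2-TZVP with the class's median added, give or take 1.0 kcal/mol: eight of ten or more of the counted steps lay inside. Left as it stands, this step's 34.8 kcal/mol at M06-2X/def2-TZVP lies 0.9 kcal/mol from its barrier at ωB97M-V/def2-TZVP; the class's median added gives a sum of 35.7 kcal/mol, 0.0 kcal/mol away: within the allowance. This step is one of the 33 steps counted.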